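The ethyl member is drawn as `CC[C:1]#[N+:2][CH2-:6].CC[C:8]#[CH:5]>>CC[C:1]1=[N:2][CH2:6][CH:5]=[C:8]1CC`, and the ethoxy member as `CC[C:1]#[N+:2][CH2-:6].CCO[C:8]#[CH:5]>>CCO[C:8]1=[CH:5][CH2:6][N:2]=[C:1]1CC`.

The two reactions shown share their class: either one, taken from left to right as drawn, is a 1,3-dipolar cycloaddition of a nitrile ylide to an alkyne.

The two members differ at one place: the group on C8 of the alkyne is an ethyl group in the ethyl member and an ethoxy group, joined through its oxygen, in the ethoxy member. The left-hand side of each reaction holds two molecules, the nitrile ylide and the alkyne. In the nitrile ylide, C1 is triply bonded to N2, which carries a formal positive charge, and N2 is bonded to C6, a methylene end with a formal negative charge. In the alkyne, C8 is triply bonded to C5, which carries a hydrogen. The right-hand side of each reaction is one uncharged molecule with a five-membered ring. Its new bonds are C1-C8 and C6-C5, the same two in both members. The ring runs C1, N2, C6, C5, C8. C8-C5 is a double bond there, and the carbon-nitrogen triple bond of the left-hand side is a double bond on the right. No pair of atoms bonded on the left-hand side stands unbonded on the right-hand side. The changed group sits directly on C8 on both sides: on the left on an alkyne carbon, on the right on a ring carbon that carries the new bond C1-C8.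

What is compared throughout is the reaction energy at B3LYP-D3(BJ)/def2-SVP in the gas phase; two reaction energies within 1.0 kcal/mol of each other are too close to call; otherwise the more negative one is named as the lower; for both members the reaction energy is taken between the separate, relaxed molecules of the two sides, right-hand side less left-hand side; structures are not part of the comparison: reactants and products are those of B3LYP-D3(BJ)/def2-SVP, and so are the harmonic frequencies; the conditions behind a free energy are an ideal gas at 1 atm for each molecule, and 298.15 K; a product that is one molecule has less free motion than the two reactants had, and only the free energy counts that loss of entropy.

Taken in electronic energy, the reaction energy is -93.3 kcal/mol in the ethyl member's case and -102.7 kcal/mol in the ethoxy member's; the ethoxy member's reaction energy is the lower of the two, by 9.4 kcal/mol.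

In free energy, -74.0 kcal/mol is computed as the reaction energy of the ethyl member, -82.9 kcal/mol as that of the ethoxy member: the ethoxy member is lower in reaction energy by 8.9 kcal/mol.

The difference, the ethoxy member's reaction energy less the ethyl member's, is what a formal exchange would cost or give: the ethoxy member's reaction forwards together with the ethyl member's backwards.

As the kind of energy changes, the ethyl member's reaction energy shifts by +19.3 kcal/mol, the ethoxy member's by +19.8 kcal/mol; the difference reads -9.4 kcal/mol in electronic energy and -8.9 kcal/mol in free energy and so changes by 0.5 kcal/mol.

From 305 reactions of this class 330 pairs were formed and counted: by size, reaction energies shift by 19.2 kcal/mol in the median and differences change by 0.4 kcal/mol; eight in ten differences change by no more than 0.8 kcal/mol; a lower member can be named in electronic energy in 193 pairs: in free energy the same member is lower in 169, the other in none, and the call is too close in 24; the pairs counted for the class include this pair.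

On a further pair from this class, the difference in electronic energy is kept as the estimate in free energy, with 0.8 kcal/mol either way covering eight cases out of ten; in 169 of the 193 ranked pairs the lower member stays the same; for a single reaction energy the median shift is 19.2 kcal/mol: at least twice a difference's 0.4 kcal/mol; the counts compare one setting with the other and give no verdict on the harmonic treatment.

This pair: a change of 0.5 kcal/mol in the difference, within the 0.8 kcal/mol that covers eight pairs in ten; and the ethoxy member keeps the lower reaction energy from electronic energy to free energy.

How often such an estimate holds was counted on some computed cases of the class; for further cases it may hold less often.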